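`C[C:8](=[S:4])[O:7][c:1]1ccccc1-c1cc(F)cc(F)c1`

The bonds to be made and broken are C1-S4 and C1-O7, and the reaction as drawn is `C[C:8](=[S:4])[O:7][c:1]1ccccc1-c1cc(F)cc(F)c1>>C[C:8]([S:4][c:1]1ccccc1-c1cc(F)cc(F)c1)=[O:7]`. The step drawn here, read from left to right, is a 1,3 shift of an aryl group from oxygen to sulfur in O-aryl thiono compounds.

The reactant is a thiono ester of acetic acid. Its carbon C8 carries a methyl group, a double bond to the sulfur S4 and a single bond to the oxygen O7. On its other side O7 is joined to C1, a carbon of a benzene ring. The ring carbon next to C1 carries a second benzene ring, and that ring has two fluorine atoms, each meta to the bond between the rings. The product is an aryl thioester and an isomer of the reactant, with sulfur as the link to the ring. In it, C8 carries the methyl group, a double bond to O7 and a single bond to S4, and S4 is joined on its other side to C1. On the product side C1-S4 is the new bond, and C1-O7 is gone. In the drawing, O7-C8 rises to a double bond and C8-S4 drops to a single bond. C1 bears no hydrogen on either side of the arrow, and its two other neighbours are ring carbons, one of them the carbon that holds the second ring. C8 bears no hydrogen either. In the reactant S4 has C8 as its only partner, and in the product O7 has C8 as its only partner.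

Electronic energies in the gas phase are used throughout; both levels are run on one set of geometries, from B3LYP-D3(BJ)/def2-SVP; reaction energies are differences between the reactant and the product, each at its lowest located minimum. For this step the calculation gives a reaction energy of -9.7 kcal/mol at B3LYP-D3(BJ)/def2-SVP and of -10.9 kcal/mol at ωB97M-V/def2-TZVP; the shift is -1.2 kcal/mol. In this class, with 253 steps counted, shifts run from -1.9 kcal/mol to -1.0 kcal/mol in eight cases of ten, with a median of -1.4 kcal/mol; this step is among those counted and lies inside that span. With a further step of this class in hand, take 1.4 kcal/mol off its reaction energy at B3LYP-D3(BJ)/def2-SVP to estimate the one at ωB97M-V/def2-TZVP, give or take 0.5 kcal/mol, as far as that span reaches from the median; what the margin covers is the shift's spread among the counted steps, not the error of either level. This step by the rule: -9.7 kcal/mol less 1.4 kcal/mol comes to -11.1 kcal/mol; the value computed at ωB97M-V/def2-TZVP is -10.9 kcal/mol, 0.2 kcal/mol away, inside the margin; the rule aside, 1.2 kcal/mol separates the value at B3LYP-D3(BJ)/def2-SVP from the value at ωB97M-V/def2-TZVP.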